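Notes to self on one step: `O=[N+]([O-])c1ccc([C:2]2=[CH:4][C:3](=O)[C@H:7]2Cl)cc1>>O=[N+]([O-])c1ccc(/[C:2]([CH:4]=[C:3]=O)=[CH:7]\Cl)cc1`.

The forecaster thought at once of the ring bond between C3 and C7, and it reasoned that the barrier would hang on that bond, on the twist of the two ring ends and on how the substituents behave during the rotation. Reading the drawing: the reactant holds a four-membered ring. C2 carries the nitrophenyl group, C3 is the carbonyl carbon, C7 carries the chlorine and is joined to C2 and C3, and C4 carries one hydrogen and links C2 to C3. Across the arrow C3-C7 breaks, C2-C7 rises to a double bond, C4-C2 drops to a single bond and C3-C4 rises to a double bond. As drawn, from left to right, this step is an electrocyclic ring opening of a cyclobutenone to a vinylketene.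

The forecaster reasoned that the chlorine on C7 would rotate outward, since the drawn product has it trans to the ketene arm. It reasoned that an outward chlorine should lower the barrier relative to a ring without it. The nitrophenyl group on C2 was expected to conjugate with the new system and to stabilise the transition state somewhat. The forecaster thought that the nitro group would make the aryl ring a somewhat better acceptor, and it judged this a small extra help. The forecaster reasoned that opening the four-membered ring would drive the step, and that the two ends should lie close in energy. The forecaster inferred one figure for the barrier from the ring, the outward chlorine and the aryl conjugation. It guessed one distance for C3-C7 at the transition state from the stretch it expected of a breaking bond in an opening of this sort. The forecaster concluded that with the two ends so close the transition state should sit roughly midway along the path.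

Now the calculation. Unless something else is named, an energy here is a free energy (low modes after Grimme, 1 M) at ωB97M-V/def2-TZVP on geometries from B3LYP-D3(BJ)/def2-SVP in the gas phase, and a barrier is counted from the minimum at the reactant end of the path. For the climb out of the ring the calculation gives a 24.2 kcal/mol barrier in free energy (low modes after Grimme, 1 M) above the minimum at the reactant end of the path at ωB97M-V/def2-TZVP//B3LYP-D3(BJ)/def2-SVP in the gas phase. The blind forecast of 24.0 kcal/mol for the barrier in free energy (low modes after Grimme, 1 M) above the minimum at the reactant end of the path at ωB97M-V/def2-TZVP//B3LYP-D3(BJ)/def2-SVP in the gas phase lies 0.2 kcal/mol under the calculated value and counts as a hit. The path runs in one stage. For the step as a whole there is a 0.8 kcal/mol reaction energy in free energy (low modes after Grimme, 1 M) between the minima at the two ends of the path at ωB97M-V/def2-TZVP//B3LYP-D3(BJ)/def2-SVP in the gas phase.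

Next comes the breaking bond, with a C3-C7 distance of 1.57 Å at the reactant end of the path and a C3-C7 distance of 2.10 Å at the transition state. The forecast of 2.10 Å for C3-C7 is exactly the calculated value and counts as a hit.

By bond order is meant the Wiberg bond order in the IAO basis, by charge the IAO charge, at B3LYP-D3(BJ)/def2-SVP. The two atoms of the breaking bond appear as C3 with a charge of 0.37 e at the reactant end of the path and C7 with a charge of -0.15 e. The same two atoms then appear as C3 with a charge of 0.40 e at the transition state and C7 with a charge of -0.24 e. The bond orders tell how much of the ring bond is left. The transition state carries a C3-C7 bond order of 0.40. C3-C7 has made 59% of its change in bond order. The three bonds that change order come in with a C3-C4 bond order of 1.34, a C2-C7 bond order of 1.29 and a C4-C2 bond order of 1.35. The blind forecast that the transition state would be central holds: the transition state is central.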